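Let us put two bonds on the board and look at `C1COC(/[CH:3]=[CH:2]/[CH2:1][SiH3:4])O1>>C1COC([C@@H:3]([SiH3:4])[CH:2]=[CH2:1])O1`: they are Si4-C1 and Si4-C3. Si4-C1 breaks and Si4-C3 forms. The silyl group sits on C1 on the left of the arrow, and on C3 on the right. Between those two carbons stands C2. In the same step, C2-C3 drops to a single bond and C1-C2 rises to a double bond, leaving C1 as a methylene end. The other substituent is a saturated five-membered ring with two oxygen atoms. That ring hangs on C3, and it stays intact from left to right. As drawn, from left to right, this step is a 1,3-silyl shift of an allylsilane.

Now we have some open questions. How long are the two silicon-carbon bonds at the saddle point, and how far has each one come? Does the silicon carry its electrons along, or does it leave them on carbon? Before we answer, we fix our terms: by bond order is meant the Wiberg bond order in the IAO basis, by charge the IAO charge, at B3LYP-D3(BJ)/def2-SVP.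

We begin with the geometry. The optimised saddle point has a single imaginary frequency of 444i cm-1, and it shows Si4-C3 at 2.33 Å and Si4-C1 at 2.32 Å at the transition state. For comparison, we write beside them Si4-C1 at 1.90 Å at the reactant end of the path and Si4-C3 at 1.92 Å at the product end of the path. Next we look at the bond orders, which are an Si4-C3 bond order of 0.25 at the transition state and an Si4-C1 bond order of 0.27. Which of the two has come further? Si4-C3 stands at 27% of its change in bond order, and Si4-C1 stands at 73% of its change in bond order. At the transition state, Si4-C1 is further along than Si4-C3. The carbon chain beneath the silicon has a C1-C2 bond order of 1.30 at the transition state and a C2-C3 bond order of 1.27.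

Where does that put the saddle point between the two ends? The two forming and breaking bonds have made 50% of their change in bond order on average, and this is a central transition state. As for the shape of the path, along the path the bonds change in one stage.

Now for the charge, and we start with the silicon itself. In the calculation we find a charge of 0.63 e on Si4 at the reactant end of the path and a charge of 0.75 e on Si4 at the transition state. The carbon it is leaving has a charge of -0.51 e on C1 at the reactant end of the path and a charge of -0.44 e on C1 at the transition state. The carbon it is reaching has a charge of -0.18 e on C3 at the reactant end of the path and a charge of -0.31 e on C3 at the transition state.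

How high is the climb, then? For the energies, what follows is electronic energy at ωB97M-V/def2-TZVP on geometries from B3LYP-D3(BJ)/def2-SVP in the gas phase wherever nothing else is named, with each barrier counted from the reactant at its lowest located minimum. The calculation gives a 47.6 kcal/mol barrier in electronic energy above the reactant at its lowest located minimum at ωB97M-V/def2-TZVP//B3LYP-D3(BJ)/def2-SVP in the gas phase. And where does the step end? We arrive at a 0.4 kcal/mol reaction energy in electronic energy between the separate, relaxed molecules of the two sides at ωB97M-V/def2-TZVP//B3LYP-D3(BJ)/def2-SVP in the gas phase.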